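I start from the drawing: `N[CH-:5][NH+:9]=[CH2:4].C[C:7]1(C)O[CH2:1]1>>C[C:7]1(C)O[CH2:1][CH2:4][NH:9][CH:5]1N`.

The forecaster thought of C5, N9 and C4 as one three-atom unit. It reasoned that this unit would span the carbon-carbon bond of the three-membered ring. The forecaster argued that the unsubstituted methylene C1 should be the easy point of attack for C4. It expected C7-C1 to stretch as C1-C4 forms. It thought that the two methyl groups and the ring oxygen would stabilise positive character on C7. The amino-bearing end C5 should then close onto C7. The forecaster reasoned that this stabilisation would leave C7-C5 lagging and still long at the transition state. It expected C7-C1 to be stretched well past its starting length and yet unbroken.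

The forecaster judged that breaking that carbon-carbon bond would be costly. It assumed that the three-atom unit would lose much of its delocalization. It also reasoned that the nucleophilic unit and the support at C7 would keep the barrier short of prohibitive. The forecaster concluded that the partly formed bonds and the partly broken one would put the transition state at a central point of the path.

Now I go through the structures myself. Partner A is `[CH2:4]=[NH+:9][CH-:5]N`, which bears C4, C5 and N9, and partner B is `C[C:7]1(C)[CH2:1]O1`, which bears C1 and C7. C5 bears the amino group. C7 bears two methyl groups. N9 has the formal positive charge and C5 the formal negative one. The product holds a six-membered ring of C7, the oxygen, C1, C4, N9 and C5. So C7-C5 forms, C1-C4 forms, C7-C1 breaks and C4-N9 drops to a single bond. The oxygen stays on both C1 and C7.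

I want to know how the path is built. The path has a single stage.

I take the breaking bond. The drawn ring starts from a C7-C1 distance of 1.47 Å at the reactant end of the path. Next comes a C7-C1 distance of 1.81 Å at the transition state. The forecast of 2.00 Å for C7-C1 is 0.19 Å longer than the calculated value.

Now I turn to the new bond at C5. The optimised structure has a C7-C5 distance of 2.47 Å. The forecast of 2.55 Å for C7-C5 is 0.08 Å longer than the calculated value and counts as a hit. The closed ring has a C7-C5 distance of 1.56 Å at the product end of the path.

One bond remains. The saddle point holds a C1-C4 distance of 2.24 Å at the transition state. The closed ring has a C1-C4 distance of 1.54 Å at the product end of the path.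

Distances are settled, and I need a scale for the bonds. Charges are IAO charges and bond orders are Wiberg bond orders in the IAO basis, at B3LYP-D3(BJ)/def2-SVP. The two new bonds show a C7-C5 bond order of 0.26 at the transition state and a C1-C4 bond order of 0.37. The breaking bond carries a C7-C1 bond order of 0.58. The two bonds at N9 have a C5-N9 bond order of 1.27 and a C4-N9 bond order of 1.23.

How far has each bond come? C7-C5 stands at 28% of its change in bond order. C1-C4 stands at 38% of its change in bond order. C7-C1 stands at 41% of its change in bond order. At the transition state, C7-C1 and C1-C4 are about equally far along. The three forming and breaking bonds have made 35% of their change in bond order on average at the transition state. The blind forecast that the transition state would be central does not hold: the transition state is early.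

I look at the frontier orbitals next. Partner A has the HOMO of partner A at -4.1 eV at B3LYP-D3(BJ)/def2-SVP and the LUMO of partner A at 0.3 eV at B3LYP-D3(BJ)/def2-SVP. Partner B has the HOMO of partner B at -7.2 eV at B3LYP-D3(BJ)/def2-SVP and the LUMO of partner B at 1.5 eV at B3LYP-D3(BJ)/def2-SVP. The gap from the HOMO of partner A to the LUMO of partner B at B3LYP-D3(BJ)/def2-SVP, 5.6 eV, is smaller than the gap from the HOMO of partner B to the LUMO of partner A at B3LYP-D3(BJ)/def2-SVP, 7.5 eV. Now the charge. Partner A has given up 0.17 e of charge at the transition state, and partner B has taken up 0.17 e of charge at the transition state.

Energies are all I have left. The level is ωB97M-V/def2-TZVP//B3LYP-D3(BJ)/def2-SVP in the gas phase and the energies are given in electronic energy, unless something else is named; a barrier is counted from the separated molecules. The first cost is 17.9 kcal/mol of electronic energy to distort partner A into its transition-state shape at B3LYP-D3(BJ)/def2-SVP in the gas phase. The second cost is 40.9 kcal/mol of electronic energy to distort partner B into its transition-state shape at B3LYP-D3(BJ)/def2-SVP in the gas phase. Against these stands an electronic interaction energy of -17.0 kcal/mol between the two distorted partners at the transition state at B3LYP-D3(BJ)/def2-SVP in the gas phase.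

The barrier closes my list. First comes a barrier in electronic energy above the separated molecules at B3LYP-D3(BJ)/def2-SVP in the gas phase that comes to 41.9 kcal/mol. The figure I commit to is a barrier in electronic energy above the separated molecules at ωB97M-V/def2-TZVP//B3LYP-D3(BJ)/def2-SVP in the gas phase that comes to 47.4 kcal/mol. The blind forecast of 34.0 kcal/mol for the barrier in electronic energy above the separated molecules at ωB97M-V/def2-TZVP//B3LYP-D3(BJ)/def2-SVP in the gas phase lies 13.4 kcal/mol under the calculated value.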